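`CO[C:8]1=[CH:3][CH:9]=[CH:6]C1.O=C[CH:4]=[CH2:5]`

On seeing the structures, the forecaster thought of a ring-forming addition in which a five-membered diene bearing a methoxy group adds across the carbon-carbon double bond of an enal. The drawn structures show what must happen: C8-C5 forms and C6-C4 forms. C8 is the ring carbon that carries the methoxy group, and C4 is the carbon that carries the aldehyde group.

How high would the barrier be? The forecaster reasoned that the methoxy group should push electron density mainly toward C6. It reasoned that the aldehyde group should make C5 the most electrophilic carbon of the enal. Since C6 is paired here with C4, the forecaster concluded that the strongest pairing would go unused. The barrier should then sit close to that of the parent diene with the same enal.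

Which of the new bonds would be the longer one at the transition state? The forecaster expected C8, on its way to four carbon and oxygen neighbours, to be the harder carbon to approach. The contact from C8 to C5 should therefore stay long. The forecaster thought that C6-C4 would be the more developed bond and should be the shorter one.

Where on the path would the transition state lie? The forecaster argued that both contacts would still be long, and that the step should release a good deal of energy. It inferred that the transition state should come early.

Now to the calculation, and to names: partner A is `CO[C:8]1=[CH:3][CH:9]=[CH:6]C1`, which bears C3, C6, C8 and C9, and partner B is `[CH2:5]=[CH:4]C=O`, which bears C4 and C5. The reacting atoms form a ring of six atoms at the transition state, in the endo shape, with the aldehyde carbonyl group s-cis to the reacting double bond beside it, and the path has a single stage.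

The geometry comes next, beginning at the carbon with the methoxy group. The optimised saddle point has C8-C5 at 2.05 Å at the transition state. For this contact, the forecast of 2.40 Å for C8-C5 is 0.35 Å longer than the calculated value.

The other contact joins the unsubstituted diene end to the carbon next to the aldehyde group. Here the calculation finds C6-C4 at 2.36 Å. The forecast of 2.15 Å for C6-C4 is 0.21 Å shorter than the calculated value. The vibration that carries the system over the saddle point is a single imaginary frequency of 471i cm-1, and C8-C5 makes up 70% of the stretching of the two forming bonds in the imaginary mode.

What does the climb cost? A convention is needed for the energies: unless something else is named, an energy here is an electronic energy at ωB97M-V/def2-TZVP on geometries from B3LYP-D3(BJ)/def2-SVP in the gas phase, and a barrier is counted from the separated molecules. At the geometry level the pieces of the climb can be separated: the 19.6 kcal/mol of electronic energy to distort partner A, the 10.7 kcal/mol of electronic energy to distort partner B and the electronic interaction energy of -21.9 kcal/mol between them add up to the barrier of 8.4 kcal/mol in electronic energy above the separated molecules at B3LYP-D3(BJ)/def2-SVP in the gas phase. The refined energy comes out as a 13.8 kcal/mol barrier in electronic energy above the separated molecules at ωB97M-V/def2-TZVP//B3LYP-D3(BJ)/def2-SVP in the gas phase. On the height of the climb, the blind forecast of 16.5 kcal/mol for the barrier in electronic energy above the separated molecules at ωB97M-V/def2-TZVP//B3LYP-D3(BJ)/def2-SVP in the gas phase lies 2.7 kcal/mol over the calculated value. The product side lies at a -25.1 kcal/mol reaction energy in electronic energy between the separate, relaxed molecules of the two sides at ωB97M-V/def2-TZVP//B3LYP-D3(BJ)/def2-SVP in the gas phase.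

How far have the bonds come at the saddle point? One definition is needed: the bond orders are of Wiberg's kind, in the IAO basis and the charges are IAO charges, at B3LYP-D3(BJ)/def2-SVP. By that count C8-C5 has covered 47% of the way to its product bond order at the transition state, while C6-C4 has covered 30% of the way to its product bond order. Over the pair, the two forming bonds have made 39% of their change in bond order on average. As for the place of the saddle point on the path, the blind forecast that the transition state would be early holds: this is an early transition state.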